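Start with the drawing: `c1ccc([C:7]2=[CH:2][CH2:6][CH2:4][CH:12]=[CH:10]2)nc1.Cl[C:9]#[CH:5]>>c1ccc(-[c:7]2[cH:10][cH:12][cH:4][cH:6][cH:2]2)nc1.Cl[CH:9]=[CH2:5]`. The six-membered carbon ring on the left carries two neighbouring methylene carbons, C6 and C4. H6 stands on C6 and H4 on C4. C6 is joined to the alkene carbon C2, and C4 to the alkene carbon C12. The pyridine ring stands on C7, which is bonded to C2 and sits two bonds away from C6. In the second molecule, the triple bond C5-C9 has chlorine on C9 and a hydrogen on C5.

The step drawn here, read from left to right, is a transfer of two hydrogens from a cyclohexadiene to an alkyne, drawn as one step.

Partner A is `[CH:12]1=[CH:10][C:7](c2ccccn2)=[CH:2][CH2:6][CH2:4]1`, which bears C2, H4, C4, C6, C7, C10, C12 and H6, and partner B is `[CH:5]#[C:9]Cl`, which bears C5 and C9.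

Which bonds have to change? H6 leaves C6 and goes to C5, and H4 leaves C4 and goes to C9. H6-C6 and C4-H4 break, while H6-C5 and H4-C9 form. So two bonds break and two form, the carbon ring ends up as a benzene ring, and the chlorine-bearing triple bond ends up as a double bond. Bond orders are Wiberg bond orders in the IAO basis and charges are IAO charges, at B3LYP-D3(BJ)/def2-SVP.

Do these four changes fall into separate stages along the path? The path runs in one stage.

Do the two hydrogens move as a pair? Along the path H6-C6 and C4-H4 change together, and along the path H6-C5 and H4-C9 change together.

How long are the four bonds at the saddle point? The optimised structure has 1.55 Å for H6-C5 and 1.54 Å for H4-C9 and 1.24 Å for H6-C6 and 1.22 Å for C4-H4 at the transition state. For comparison, the two breaking bonds start out with H6-C6 at 1.11 Å at the reactant end of the path and C4-H4 at 1.10 Å. The two forming bonds finish with H6-C5 at 1.09 Å at the product end of the path and H4-C9 at 1.09 Å.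

How far has the bonding moved by then, and where between reactant and product does the saddle point lie? In the calculation, the four forming and breaking bonds have made 31% of their change in bond order on average at the transition state. This is an early transition state. The two hydrogens in transit can also be compared directly: the bond order of H6-C5 at the transition state, 0.28, and that of H4-C9, 0.27, are about the same, and the bond order of H6-C6 at the transition state, 0.63, and that of C4-H4, 0.65, are about the same.

Does electron density pass between the two molecules on the way up? Partner A has given up 0.14 e of charge at the transition state, and partner B has taken up 0.14 e of charge at the transition state.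

How high is the climb? What follows is electronic energy at ωB97M-V/def2-TZVP on geometries from B3LYP-D3(BJ)/def2-SVP in the gas phase, with each barrier counted from the complex of the two partners, wherever nothing else is named. The calculation puts the step at a barrier of 37.8 kcal/mol at ωB97M-V/def2-TZVP//B3LYP-D3(BJ)/def2-SVP in the gas phase, in electronic energy, above the complex of the two partners.

What does it cost to bend each molecule into its shape at the saddle point? The electronic distortion energy of partner B at B3LYP-D3(BJ)/def2-SVP in the gas phase, 15.0 kcal/mol, is smaller than that of partner A, 20.1 kcal/mol.

Where does the step end? The path closes with a reaction energy of -57.6 kcal/mol at ωB97M-V/def2-TZVP//B3LYP-D3(BJ)/def2-SVP in the gas phase, in electronic energy, between the minima at the two ends of the path.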